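I start with the ring of atoms in which the bonds change, and for that I need the step as drawn: `Br/[CH:6]=[CH:3]/[CH:9]=[CH2:4].C[C:2](C(=O)C(F)(F)F)=[CH2:7]>>C[C@:2]1(C(=O)C(F)(F)F)[CH2:4][CH:9]=[CH:3][C@@H:6](Br)[CH2:7]1`.

As drawn, from left to right, this step is a Diels-Alder reaction.

At the saddle point the reacting atoms form a ring of six: C2, C4, C9, C3, C6 and C7. I walk round it. Two bonds form, C4-C2 and C6-C7. C9-C3 rises to a double bond. C4-C9 drops to a single bond. C3-C6 drops to a single bond. C2-C7 drops to a single bond. Bromine stays on C6. C2 carries a methyl group and the trifluoroacetyl group. I note the shape of the transition state: endo, with trifluoroacetyl as the reference group, and s-cis.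

Now the level. The saddle point and the minima on both sides were optimised at B3LYP-D3(BJ)/def2-SVP. Every other level is a single point on those structures. I have three questions. What does each other level do to the barrier? How high is the barrier at each level? What is the reaction energy at each level?

Unless the sentence names something else, read every energy as electronic energy at B3LYP-D3(BJ)/def2-SVP in the gas phase and every barrier as measured from the separated molecules.

I take the shifts now, and I begin with the dispersion term. At B3LYP-D3(BJ)/def2-SVP, in electronic energy, the D3(BJ) dispersion term lowers the barrier, counted from the separated molecules, by 11.7 kcal/mol.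

I move on to the next functional. With B3LYP-D3(BJ)/def2-SVP as the reference, M06-2X/def2-TZVP//B3LYP-D3(BJ)/def2-SVP gives a barrier, counted from the separated molecules, that is 7.4 kcal/mol higher, in electronic energy in the gas phase.

Two levels remain, one functional on two basis sets. I take the double-zeta name of the pair. With B3LYP-D3(BJ)/def2-SVP as the reference, PBE0-D3(BJ)/def2-SVP//B3LYP-D3(BJ)/def2-SVP gives a barrier, counted from the separated molecules, that is 1.4 kcal/mol lower, in electronic energy in the gas phase.

The last level keeps that functional and changes the basis set. With B3LYP-D3(BJ)/def2-SVP as the reference, PBE0-D3(BJ)/def2-TZVP//B3LYP-D3(BJ)/def2-SVP gives a barrier, counted from the separated molecules, that is 2.6 kcal/mol higher, in electronic energy in the gas phase.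

Now the barriers themselves, in the same order of levels. One set of structures, the saddle point and the minima on both sides as optimised at B3LYP-D3(BJ)/def2-SVP, gives a barrier in electronic energy above the separated molecules in the gas phase of 9.6 kcal/mol at B3LYP-D3(BJ)/def2-SVP, 21.3 kcal/mol at B3LYP/def2-SVP, 17.0 kcal/mol at M06-2X/def2-TZVP, 8.2 kcal/mol at PBE0-D3(BJ)/def2-SVP and 12.2 kcal/mol at PBE0-D3(BJ)/def2-TZVP.

I turn to the other end of the path, the drawn product against the two separate reactants. The calculation gives a reaction energy of -42.9 kcal/mol in electronic energy between the separate, relaxed molecules of the two sides at B3LYP-D3(BJ)/def2-SVP in the gas phase. With the dispersion term left out, I write down a reaction energy of -32.5 kcal/mol in electronic energy between the separate, relaxed molecules of the two sides at B3LYP/def2-SVP//B3LYP-D3(BJ)/def2-SVP in the gas phase. The next functional brings a reaction energy of -41.6 kcal/mol in electronic energy between the separate, relaxed molecules of the two sides at M06-2X/def2-TZVP//B3LYP-D3(BJ)/def2-SVP in the gas phase. The pair that shares a functional comes at the end, and its double-zeta member has a reaction energy of -52.4 kcal/mol in electronic energy between the separate, relaxed molecules of the two sides at PBE0-D3(BJ)/def2-SVP//B3LYP-D3(BJ)/def2-SVP in the gas phase. Its partner closes my list with a reaction energy of -45.6 kcal/mol in electronic energy between the separate, relaxed molecules of the two sides at PBE0-D3(BJ)/def2-TZVP//B3LYP-D3(BJ)/def2-SVP in the gas phase.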